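`C/[N:4]=[C:9](N)/[C:6](N)=[CH:2]\N`

Which bonds between N4, C9, C6 and C2 have to be made and broken in `C/[N:4]=[C:9](N)/[C:6](N)=[CH:2]\N>>C[N:4]1[C:9](N)=[C:6](N)[CH:2]1N`, and what barrier does the step have? In this step a carbon-nitrogen bond forms, a carbon-carbon single bond becomes a double bond, a carbon-carbon double bond becomes a single bond and a carbon-nitrogen double bond becomes a single bond; the steps of its class, steps that start from one molecule, taken from a public data set and computed anew, all share this pattern of bonds between the same elements. The sorting looks at the changing bonds and at which of them share an atom, at nothing beyond in the molecule; the members hold up to 9 non-hydrogen atoms. The one new bond is C2-N4, and it forms between the two ends of the chain N4, C9, C6, C2. No bond between these atoms breaks outright: C9-N4 drops to a single bond, C6-C2 drops to a single bond, and C9-C6 rises to a double bond. The reactant is one open-chain molecule. N4 is an imine nitrogen that carries a methyl group and is doubly bonded to C9, and C9 carries an amino group. C9 is singly bonded to C6, which carries an amino group of its own and is doubly bonded to C2. C2, the other end of the chain, carries the third amino group and one hydrogen. At the saddle point the reacting atoms form a ring of four atoms. The product is a four-membered ring with the new double bond C9-C6 in it; N4 now bears three single bonds, to the methyl group, C9 and C2, and C2 is a saturated carbon bearing its hydrogen, its amino group, N4 and C6. One level throughout, B3LYP-D3(BJ)/def2-SVP, gas phase, geometries and harmonic frequencies included; in this class one molecule passes through the saddle point; each barrier is taken from the minimum at the reactant end of the path. The energy that vibrations keep at absolute zero, the zero-point energy, differs between starting point and saddle point: that difference is added to the electronic barrier. With zero-point energy the barrier of this step reads 50.9 kcal/mol, in electronic energy 52.0 kcal/mol: they differ by the correction, -1.1 kcal/mol. In the 212 steps counted for this class the median correction is -1.3 kcal/mol, four in five from -2.0 kcal/mol to -0.8 kcal/mol; this step's correction lies inside that range. To estimate a further step of this class, take 1.3 kcal/mol off its electronic barrier and expect to be within 0.7 kcal/mol, as for at least four in five counted steps. The rule's answer for this step is 50.7 kcal/mol, the calculated barrier 50.9 kcal/mol; they part by 0.2 kcal/mol: inside the margin.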